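Here is the problem as it is set. Take the step `[CH3:3][n:1]1[cH:7][n:10][cH:5][cH:9]1>>[CH2:7]1[N:10]=[CH:5][CH:9]=[N+:1]1[CH2-:3]`. Unless something else is named, an energy here is an electronic energy at B3LYP-D3(BJ)/def2-SVP in the gas phase, and a barrier is counted from the minimum at the reactant end of the path. Find the barrier of this step and the two distances from the moving hydrogen H3 to its carbons, C3 and C7, at the transition state.

Start with the structures. What do you see on the left? A five-membered ring with two nitrogens, and a methyl group on N1. On the right the methyl carbon C3 has given up H3 and carries a formal negative charge, N1 carries a formal positive charge, and C7 now bears two hydrogens. So C3-H3 breaks and C7-H3 forms. Which atoms take part in the transfer? C3, N1, C7 and H3, and they form a ring of four at the transition state.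

What would you expect from that, with no computer at hand? A forecaster reasoned that a hydrogen passed round such a small ring should find poor overlap between two carbons kept apart by the rigid frame. It reasoned further that the product should lie well above the reactant, because the charges are separated and the ring's cyclic stabilisation would be gone. The forecaster concluded that the barrier should stand above that reaction energy by the cost of the four-centre geometry. It also expected a transition state close to the product, so that the old bond to C3 should be much stretched and the new bond to C7 should be closer to its final length.

Now the numbers. How high is the climb? The calculation finds a barrier of 97.0 kcal/mol in electronic energy above the minimum at the reactant end of the path at B3LYP-D3(BJ)/def2-SVP in the gas phase. Set against that, the blind forecast of 78.0 kcal/mol for the barrier in electronic energy above the minimum at the reactant end of the path at B3LYP-D3(BJ)/def2-SVP in the gas phase lies 19.0 kcal/mol under the calculated value.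

Where does the hydrogen sit at the top? The optimised saddle point has C7-H3 at 1.35 Å and C3-H3 at 1.67 Å at the transition state. On the forming bond, the forecast of 1.32 Å for C7-H3 is 0.03 Å shorter than the calculated value and counts as a hit. The forecast of 1.48 Å for C3-H3 is 0.19 Å shorter than the calculated value.

Answer: a barrier of 97.0 kcal/mol in electronic energy above the minimum at the reactant end of the path at B3LYP-D3(BJ)/def2-SVP in the gas phase; C7-H3 at 1.35 Å and C3-H3 at 1.67 Å at the transition state.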